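I start where the forecaster started, at the drawing alone: `C=C[N:4]=[N+:6]=[N-:9].C[C:2](Oc1ccccc1)=[CH2:7]>>C=C[N:4]1[N:6]=[N:9][C@:2](C)(Oc2ccccc2)[CH2:7]1`. The step drawn here, read from left to right, is a 1,3-dipolar cycloaddition of an azide to an alkene. Partner A is `C=C[N:4]=[N+:6]=[N-:9]`, which bears N4, N6 and N9, and partner B is `[CH2:7]=[C:2](C)Oc1ccccc1`, which bears C2 and C7.

I read the atoms off. N4 carries the vinyl group. N9 is the far end of the nitrogen chain. N6 sits between them. C2 carries the methyl group and the phenoxy group. C7 is the methylene end. Two bonds form: N4-C7 and N9-C2. C7-C2 drops to a single bond. N4-N6 drops to a single bond as well. The product has a five-membered ring.

Now I follow the forecaster. The forecaster reasoned that partner B would be the electron-rich side. It reasoned that the phenoxy oxygen on C2 would push electron density toward C7. C7 should then be the nucleophilic end of the alkene. C2 should be the carbon able to carry positive charge. The forecaster judged that partner A would be the electron-poor side. It mistook N4 for the more electrophilic end, which in an azide is the terminal nitrogen, N9. The forecaster concluded that N4-C7 would run well ahead of N9-C2.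

The lengths should follow from that pairing. N4-C7 should be fairly well developed at the transition state. N9-C2 should trail considerably. The forecaster expected cationic character on C2 to accumulate at that stage in place of bonding.

Then the barrier. The forecaster reasoned that the vinyl group would lower the empty orbital of the azide somewhat. It expected a good match between the two partners. It also expected a cost from the new tetrasubstituted carbon. It expected a further cost from the lost conjugation between the oxygen and the alkene. The forecaster guessed one number for the climb from the complex of the two partners.

Last, the look of the transition state. The forecaster reasoned that one bond would be far along and the other barely begun. It concluded that the transition state would be central.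

I turn to the calculation now, one item at a time. Along the path the bonds change in one stage.

I start with the saddle point and the bond at N4. The optimised structure has an N4-C7 distance of 2.13 Å at the transition state. The forecast of 2.05 Å for N4-C7 was 0.08 Å too short, which counts as a hit.

Next I take the bond at C2. The computed geometry has an N9-C2 distance of 2.17 Å. The forecast of 2.50 Å for N9-C2 was 0.33 Å too long.

Where do these two bonds arrive? The closed ring carries an N4-C7 distance of 1.46 Å at the product end of the path and an N9-C2 distance of 1.50 Å.

Distances alone leave me short of a measure of progress, so I fix the convention: the charges are IAO charges and the bond orders are of Wiberg's kind, in the IAO basis, at B3LYP-D3(BJ)/def2-SVP. The bond order of N4-C7 at the transition state, 0.34, and that of N9-C2, 0.33, are about the same. The three bonds within the partners stand as follows in the calculation: N4-N6 with a bond order of 1.35 at the transition state, C7-C2 with a bond order of 1.46 and N6-N9 with a bond order of 2.09.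

How far have the new bonds come? N4-C7 stands at 35% of its change in bond order, and N9-C2 stands at 34% of its change in bond order. The forecast had N4-C7 well ahead, but the two bonds are more nearly in step than that. The two forming bonds have made 35% of their change in bond order on average. The saddle point also has a synchronicity of 0.99 at the transition state. The blind forecast that the transition state would be central does not hold: the transition state is early.

Which orbital pair stands closer in energy? The gap from the HOMO of partner B to the LUMO of partner A at B3LYP-D3(BJ)/def2-SVP, 5.2 eV, is smaller than the gap from the HOMO of partner A to the LUMO of partner B at B3LYP-D3(BJ)/def2-SVP, 6.2 eV.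

Now I need energies. Unless the sentence names something else, read every energy as electronic energy at ωB97M-V/def2-TZVP on geometries from B3LYP-D3(BJ)/def2-SVP in the gas phase and every barrier as measured from the complex of the two partners.

What does it cost to bring each partner into shape? The electronic distortion energy of partner A at B3LYP-D3(BJ)/def2-SVP in the gas phase, 24.5 kcal/mol, is larger than that of partner B, 10.3 kcal/mol. The attraction between the distorted partners enters next. Against those costs stands an electronic interaction energy of -16.6 kcal/mol between the two distorted partners at the transition state at B3LYP-D3(BJ)/def2-SVP in the gas phase.

I look at the far end of the path. The calculation arrives at a -24.3 kcal/mol reaction energy at ωB97M-V/def2-TZVP//B3LYP-D3(BJ)/def2-SVP in the gas phase, in electronic energy, between the minima at the two ends of the path.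

One question remains, the height of the climb. Level after level on the same structures (the saddle point and the minima on both sides, from B3LYP-D3(BJ)/def2-SVP), the barrier in electronic energy above the complex of the two partners in the gas phase reads 24.3 kcal/mol at B3LYP-D3(BJ)/def2-SVP, 27.8 kcal/mol at M06-2X/6-31G(d), 24.1 kcal/mol at PBE0-D3(BJ)/def2-SVP, 29.0 kcal/mol at ωB97X-D/def2-SVP and 30.1 kcal/mol at ωB97M-V/def2-TZVP. The blind forecast of 20.0 kcal/mol for the barrier in electronic energy above the complex of the two partners at ωB97M-V/def2-TZVP//B3LYP-D3(BJ)/def2-SVP in the gas phase was 10.1 kcal/mol too low.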